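What could be known before any energy was at hand? The forecaster had the drawn structures, the list of bonds that change, and the shape of the path asked about. It had no length, no bond order and no energy.

The reactant is `C=C(C)OC/C=C/C1CCC1`, with labels `C[C:9](=[CH2:1])[O:8][CH2:4]/[CH:7]=[CH:6]/C1CCC1`. O8 links C9 to C4. C9 carries a methyl group and the methylene end C1. C4 is joined to C7, C7 to C6, and C6 carries a four-membered carbon ring. The product is `[CH2:4]=[CH:7][C@H:6]([CH2:1][C:9](C)=[O:8])C1CCC1`. In going there C1-C6 forms and O8-C4 breaks. C9-O8 rises to a double bond, and so does C4-C7. C1-C9 drops to a single bond, and C7-C6 does likewise. The reacting atoms form a ring of six atoms at the saddle point, and its shape is a boat.

How did the forecast get from this to its numbers? The forecaster mistakenly placed developing positive character at the oxygen end of the breaking bond, which in a Claisen rearrangement is the negative, enolate-like end, and so reasoned that the methyl group on C9 would support that positive character, and that this should bring the barrier down somewhat. It reasoned that the cyclobutyl group on C6 would slow the making of the new bond, and that the forming bond should be stretched as a result. The boat was expected to cost extra energy relative to a chair through eclipsing across the ring and poorer overlap between the two ends. The forecaster thought that the boat would also lengthen the forming bond and would leave the breaking bond somewhat more intact at the saddle point. Bond making and bond breaking were expected to be roughly in balance.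

What has to be known next is the geometry at the saddle point. For the new carbon-carbon bond, the optimised structure has C1-C6 measuring 2.42 Å at the transition state, against C1-C6 measuring 1.54 Å at the product end of the path. On that distance, the blind forecast of 2.30 Å for C1-C6 at the transition state came out 0.12 Å too short, which counts as a hit. The ether bond comes next: the path starts with O8-C4 measuring 1.42 Å at the reactant end of the path, and the saddle point shows O8-C4 measuring 1.98 Å at the transition state. The forecast of 1.95 Å for O8-C4 came out 0.03 Å too short, which counts as a hit.

Lengths alone leave open how much bonding each contact carries. A definition is needed here: the charges are IAO charges and the bond orders are of Wiberg's kind, in the IAO basis, at B3LYP-D3(BJ)/def2-SVP. The calculation finds C1-C6 with a bond order of 0.29 at the transition state and O8-C4 with a bond order of 0.39. Set against their whole change, C1-C6 stands at 29% of its change in bond order, while O8-C4 stands at 59% of its change in bond order. Bond breaking is thus further ahead of bond making than the forecast of a rough balance had it. As for the sequence, along the path C1-C6 lags behind O8-C4. The four bonds that only change their order stand as follows: C9-O8 with a bond order of 1.38 at the transition state, C4-C7 with a bond order of 1.43 and C1-C9 with a bond order of 1.48, and beside them C7-C6 with a bond order of 1.49. Does charge move while this happens? The oxygen goes from a charge of -0.34 e on O8 at the reactant end of the path to a charge of -0.44 e on O8 at the transition state. Where on the path does the saddle point then lie? By the averaged figure, the two forming and breaking bonds have made 44% of their change in bond order on average. Concerning its position, the blind forecast that the transition state would be central holds: the saddle point is central.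

One question remains: how high is the climb? The convention comes before the number: what follows is electronic energy at ωB97M-V/def2-TZVP on geometries from B3LYP-D3(BJ)/def2-SVP in the gas phase wherever nothing else is named, with each barrier counted from the reactant at its lowest located minimum. The products lie at a reaction energy in electronic energy between the separate, relaxed molecules of the two sides at ωB97M-V/def2-TZVP//B3LYP-D3(BJ)/def2-SVP in the gas phase that comes to -18.9 kcal/mol. Between the two ends of the path stands a 35.0 kcal/mol barrier in electronic energy above the reactant at its lowest located minimum at ωB97M-V/def2-TZVP//B3LYP-D3(BJ)/def2-SVP in the gas phase. For this height, the blind forecast of 32.0 kcal/mol for the barrier in electronic energy above the reactant at its lowest located minimum at ωB97M-V/def2-TZVP//B3LYP-D3(BJ)/def2-SVP in the gas phase came out 3.0 kcal/mol too low.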